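`COC(=O)[C:6]([C:2](C)=[CH2:7])=[CH2:8].c1coc([CH:4]=[O:9])n1`

Both reactions use the same aldehyde, `[O:9]=[CH:4]c1ncco1`, whose carbonyl carbon C4 carries an oxazole ring and a hydrogen. Its partner is a diene with a methyl group on C2 and the varied group on C6. In the methoxycarbonyl member that group is an ester, as drawn in `COC(=O)[C:6]([C:2](C)=[CH2:7])=[CH2:8].c1coc([CH:4]=[O:9])n1>>COC(=O)[C:6]1=[C:2](C)[CH2:7][O:9][C@@H:4](c2ncco2)[CH2:8]1`. In the fluoro member it is a fluorine, on the diene `C[C:2](=[CH2:7])[C:6](F)=[CH2:8]`. C6 forms no new bond to the aldehyde. It stands next to C8, the methylene end that must join C4, while the other methylene end, C7, must join O9.

What must change in the drawing? C8-C4 forms and C7-O9 forms, so a ring of six atoms closes. C6-C2 rises to a double bond, and C8-C6, C2-C7 and C4-O9 each drop to a single bond.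

Which member should have the lower barrier? From the structures one would expect the aldehyde to accept electrons and the diene to supply them. The forecaster reasoned that the barrier would depend on how willing C8 was to attack C4. It reasoned that the lone pairs of fluorine would enrich C8. An ester on C6 should pull density out of the diene and should leave C8 poorly suited to that attack. The forecaster expected the fluoro member to have the lower barrier and guessed a size for the gap.

Unless something else is named, an energy here is an electronic energy at ωB97M-V/def2-TZVP on geometries from B3LYP-D3(BJ)/def2-SVP in the gas phase and a barrier is counted from the separated molecules. Each member's transition state is the exo one; the endo paths are not compared here. The blind forecast that the fluoro member would have the lower barrier does not hold: the barrier in electronic energy above the separated molecules at ωB97M-V/def2-TZVP//B3LYP-D3(BJ)/def2-SVP in the gas phase for the methoxycarbonyl member, 22.8 kcal/mol, is lower than that for the fluoro member, 24.1 kcal/mol. On the size of the gap, the blind forecast of 3.0 kcal/mol for the gap by which the fluoro member would lie below the other, both barriers taken in electronic energy above the separated molecules at ωB97M-V/def2-TZVP//B3LYP-D3(BJ)/def2-SVP in the gas phase, came out 4.3 kcal/mol too large. Side by side, the barrier in electronic energy above the separated molecules at ωB97M-V/def2-TZVP//B3LYP-D3(BJ)/def2-SVP in the gas phase of the methoxycarbonyl member lies 1.3 kcal/mol below that of the fluoro member.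

What do the forming bonds look like at each transition state? Bond orders are Wiberg bond orders in the IAO basis, at B3LYP-D3(BJ)/def2-SVP. The varied group stands on C6, next to C8. The bond to ask about next is C8-C4, and then C7-O9. C7-O9 and C8-C4 are about equally far along at the transition state of the fluoro member. The two members are about the same in the mean share of their change in bond order that the two forming bonds have made, the share of its change in bond order that C8-C4 has made, the share of its change in bond order that C7-O9 has made and the synchronicity, all at the transition state.

Where along the path does each saddle point stand? The transition state is central in both members.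

Where does the step end? The reaction energy in electronic energy between the separate, relaxed molecules of the two sides at ωB97M-V/def2-TZVP//B3LYP-D3(BJ)/def2-SVP in the gas phase for the fluoro member, -28.5 kcal/mol, is higher than that for the methoxycarbonyl member, -33.5 kcal/mol.

Last comes the pair of barriers from the method behind the geometries, where the barrier in electronic energy above the separated molecules at B3LYP-D3(BJ)/def2-SVP in the gas phase for the fluoro member, 18.4 kcal/mol, is higher than that for the methoxycarbonyl member, 17.1 kcal/mol.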